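`[Cu:1]<-1(<-[CH:5](=[CH2:3]1)C[C@@H]1COC2(C=CC(=O)C=C2)N(C(C)C)C1=O)(<-[P:4](C)(C(C)(C)C)C(C)(C)C)[B:2]1OC(C)(C(O1)(C)C)C`

Begin with the organic partner: a terminal alkene, C5-C3, held side-on on Cu1. C5 carries the rest of the molecule through a methylene link, and that link ends at a lactam ring with an oxygen in the ring, an isopropyl group on its nitrogen, and a spiro carbon shared with a cyclohexadienone. Here is the whole step, from alkene complex to copper alkyl: `[Cu:1]<-1(<-[CH:5](=[CH2:3]1)C[C@@H]1COC2(C=CC(=O)C=C2)N(C(C)C)C1=O)(<-[P:4](C)(C(C)(C)C)C(C)(C)C)[B:2]1OC(C)(C(O1)(C)C)C>>[Cu:1](<-[P:4](C(C)(C)C)(C(C)(C)C)C)[C@H:5](C[C@H]1C(=O)N(C2(C=CC(=O)C=C2)OC1)C(C)C)[CH2:3][B:2]1OC(C)(C(O1)(C)C)C`. An arrow shows a ligand atom that lends electrons to the metal, and neighbouring carbons with arrows are held side-on as one unit. The origin of the energies and geometries is the neural network potential OrbMol v2; OrbMol v2 approximates ωB97M-V/def2-TZVPD, and a small network taught at that level on similar steps corrected energies and geometries alike.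

What sits on the metal? In the starting complex Cu1 holds di-tert-butylmethylphosphine. Cu1 also carries a pinacol boryl group through B2, where the boron stands in its ring between a pair of oxygens.

Which atoms move? As drawn, C3-B2 forms while Cu1-B2 and Cu1-C3 break. In kind, the step is an insertion of an alkene into a copper-boron bond that leaves copper on the inner carbon. In the end drawing C5 holds Cu1, the methylene link and a new methylene bearing the boryl group, and the phosphine stays on the metal.

Now for what the drawing leaves open. Was the addition tried both ways round? The direction of addition was set by the drawing and not chosen by the calculation, and the direction with Cu1 on C3 is not told here. The dienone offers its own alkenes and a ketone, and the lactam offers a carbonyl. Did they get a turn? No other reactive group of the molecule was tried. How did this complex arise, and what follows it? This is a single step of the cycle, from a complex treated as already formed. Which spin state applies? The complex was taken as a singlet at all three points.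

Walk through the shape now, starting on the metal. Cu1-B2 is 2.03 Å at the outset and 2.11 Å at the top. At the top Cu1-C3 is 2.02 Å; it is 2.03 Å at the outset and 2.90 Å at the finish. Which carbon keeps the copper? Cu1-C5 runs from 2.09 Å at the outset to 1.99 Å at the top and to 1.96 Å at the finish. And the phosphine? Cu1-P4 goes from 2.25 Å through 2.17 Å at the top to 2.22 Å. What becomes of the alkene? At the outset C5-C3 is 1.39 Å, at the top 1.49 Å, at the finish 1.54 Å. And the new bond? At the finish C3-B2 measures 1.56 Å. The saddle-point length of C3-B2 is left out, as the method fixes it less well.

Last come the energies. Gas-phase electronic energy is meant, measured from the starting form. The step has to clear a 14.6 kcal/mol barrier. A single initial conformer lies behind the barrier. The end lies 18.4 kcal/mol below the start.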